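How high is the pass between the two structures we have on the board? Here is the step as drawn: `C[O:4][C:3][CH2:9]C(F)F>>C[O:4]/[CH:3]=[CH:9]\C(F)F`. As drawn, from left to right, this step is a 1,2-shift of hydrogen in a singlet carbene.

Let us read the left side slowly. C3 carries two bonds, one to O4 and one to C9, and it bears no hydrogen. O4 carries a methyl group. C9 bears H9, a second hydrogen and the difluoromethyl group. On the right, the former H9 stands on C3, C9 keeps one hydrogen, and C9-C3 is drawn as a double bond. So H9-C9 breaks and H9-C3 forms, and one atom travels between two neighbouring carbons.

That leaves us with several open questions. Does H9 sit closer to one carbon at the saddle point? How far has each of its two bonds come there? What happens in the bonds to the neighbours, O4 on one side and C9 on the other, while H9 moves? Which way does charge go as H9 crosses?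

The two ends of the path frame the first question: we have H9-C9 measuring 1.11 Å at the reactant end of the path and H9-C3 measuring 1.10 Å at the product end of the path. At the saddle point, H9-C9 at the transition state, 1.36 Å, is longer than H9-C3, 1.31 Å.

To say how far the bonds have come, we need a convention: charges are IAO charges and bond orders are Wiberg bond orders in the IAO basis, at B3LYP-D3(BJ)/def2-SVP. H9-C3 has covered 50% of the way to its product bond order at the transition state, and H9-C9 has covered 54% of the way to its product bond order. The two forming and breaking bonds have made 52% of their change in bond order on average. For this pair the calculation has a synchronicity of 0.97 at the transition state.

Now the neighbours. The two bonds from C3 to its heavy atoms come with a bond order of 1.46 for C9-C3 at the transition state and a bond order of 1.17 for O4-C3.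

Next, the charge. For the travelling atom we set H9 with a charge of 0.17 e at the reactant end of the path beside H9 with a charge of 0.22 e at the transition state. The carbon it departs from has C9 with a charge of -0.30 e at the reactant end of the path and C9 with a charge of -0.19 e at the transition state. The carbon that receives it has C3 with a charge of -0.05 e at the reactant end of the path and C3 with a charge of -0.11 e at the transition state.

Where does all this place the saddle point between the two ends? The saddle point is central, and the path has a single stage.

That brings us back to the height of the pass. For the energies, energies are given in electronic energy at ωB97M-V/def2-TZVP//B3LYP-D3(BJ)/def2-SVP in the gas phase, unless something else is named, and a barrier is counted from the reactant at its lowest located minimum. The step has to cross a barrier of 27.2 kcal/mol in electronic energy above the reactant at its lowest located minimum at ωB97M-V/def2-TZVP//B3LYP-D3(BJ)/def2-SVP in the gas phase. On the far side stands a reaction energy in electronic energy between the separate, relaxed molecules of the two sides at ωB97M-V/def2-TZVP//B3LYP-D3(BJ)/def2-SVP in the gas phase that comes to -38.3 kcal/mol.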